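What becomes of this four-membered ring with a phenoxy group on it, and how high is the barrier on the way?

Take it slowly, and begin with the drawing: `C[C:2]1=[CH:7][C:5](=O)[C@@H:1]1Oc1ccccc1>>C/[C:2]([CH:7]=[C:5]=O)=[CH:1]/Oc1ccccc1`

Read the left side atom by atom. The molecule there holds a four-membered ring. C1 carries the phenoxy group and one hydrogen, and its two ring neighbours are C2 and C5. C2 bears the methyl group and is double-bonded to C7, which carries a hydrogen. C5 is the carbonyl carbon, and it sits right next to the carbon with the phenoxy group.

Now read the right side. The ring is gone. C1-C5 breaks, C2-C1 rises to a double bond, C7-C2 drops to a single bond, and C5-C7 rises to a double bond. C5 keeps its oxygen, the methyl group stays on C2, and the phenoxy group stays on C1.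

As drawn, from left to right, this step is an electrocyclic ring opening of a cyclobutenone to a vinylketene.

What could one say from these structures alone? The forecaster expected the breaking bond, the shifting double bonds and the turning ends at C1 and C5 to move as one event. Such a step should have a single transition state and no intermediate on the way. The forecaster judged that this transition state would lie centrally between reactant and product. The forecaster thought the oxygen donor on C1 would lower the barrier by rotating outward, but mistook the direction: the drawn product has the phenoxy group cis to C7, so the donor rotates inward. The forecaster argued that the carbonyl at C5 would make the opening easier than in a plain cyclobutene. On the forecaster's reasoning, both influences should leave the barrier below that of a plain cyclobutene. The forecaster guessed one figure for the barrier along these lines.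

Now we can walk along the path, and we need two conventions for that. For the energies, the level is B3LYP-D3(BJ)/def2-SVP in the gas phase and the energies are given in electronic energy, unless something else is named; a barrier is counted from the minimum at the reactant end of the path. For the bonds, the charges are IAO charges and the bond orders are of Wiberg's kind, in the IAO basis.

The pair of atoms to watch is C1 and C5.

5% into the stretch of the path in which the bonds change, the electronic energy at B3LYP-D3(BJ)/def2-SVP in the gas phase stands at 15.1 kcal/mol above the minimum at the reactant end of the path; C5-C1 is 1.70 Å long (bond order 0.82).

Stay with the same two atoms and move on along the path to the next place worth a look.

50% into that stretch the energy stands at 33.4 kcal/mol; C5-C1 is 2.10 Å long (bond order 0.46).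

At 50% of that stretch the path is not yet at its end: the energy there lies 38.1 kcal/mol above the minimum at the product end of the path.

The calculation gives a reaction energy of -4.7 kcal/mol in electronic energy between the minima at the two ends of the path at B3LYP-D3(BJ)/def2-SVP in the gas phase.

How high, then, is the top of the climb? The saddle point carries a barrier in electronic energy above the minimum at the reactant end of the path at B3LYP-D3(BJ)/def2-SVP in the gas phase that comes to 33.8 kcal/mol. Beside it stands a barrier in electronic energy above the minimum at the reactant end of the path at ωB97M-V/def2-TZVP//B3LYP-D3(BJ)/def2-SVP in the gas phase that comes to 37.0 kcal/mol.

On the height of the saddle point: the blind forecast of 27.0 kcal/mol for the barrier in electronic energy above the minimum at the reactant end of the path at B3LYP-D3(BJ)/def2-SVP in the gas phase was 6.8 kcal/mol too low.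

Where along the stretch does that saddle point sit? The transition state lies at 55% of the stretch of the path in which the bonds change. Compare that place with the breaking bond itself: C5-C1 is half changed at 49% of that stretch. As for the position of the saddle point, the blind forecast that the transition state would be central holds: judged by how far the bond changes have come, the transition state is central.

One question remains, and it concerns the shape of the whole path. Is there one event here, or are there several? The forecast that the path would run in one stage holds: along the path the bonds change in one stage.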